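Let us start with what is drawn on the board. One partner is `[CH:8]#[N+:3][O-:7]`: three heavy atoms in a row, a carbon C8 that carries one hydrogen, a nitrogen N3 with a formal positive charge, and an oxygen O7 with a formal negative charge. The other partner is `O=C1CCC[CH:9]=[C:2]1Cl`, a six-membered ring with a ketone. Its double bond runs from C9 to C2. C2 bears the chlorine and sits next to the carbonyl carbon. C9 bears a hydrogen and is joined to a methylene group of the ring.

The three-atom partner has two ends, the alkene has two ends, and we get a fork. On path 1, C8-C9 forms and O7-C2 forms, which gives `O=C1CCC[C@@H:9]2[CH:8]=[N:3][O:7][C@:2]12Cl`. On path 2, C8-C2 forms and O7-C9 forms, which gives `O=C1CCC[C@@H:9]2[O:7][N:3]=[CH:8][C@:2]12Cl`. Either way a new five-membered ring is fused onto the six-membered one, and the chlorine ends up on a ring-fusion carbon. On path 1 that carbon also holds the new oxygen. On path 2 it holds the new carbon.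

What would one say from the structures alone? The forecaster reasoned that the new carbon-carbon bond would run ahead of the carbon-oxygen bond and would settle the orientation. It thought that C9 would be the open end of the alkene and the one with the greater share of the occupied frontier orbital. C2 was thought to be the poorer partner for the carbon end, since the forecaster pictured it as hemmed in by the carbonyl group and the chlorine. The forecaster argued that the small oxygen end should be the one sent to C2. It thought that oxygen and chlorine on one carbon would also help the product. The forecaster expected that path 1 would have the lower barrier, by a clear gap.

Now we walk each path up to its saddle point. In both, the reacting atoms form a ring of five atoms. A word on terms: by bond order is meant the Wiberg bond order in the IAO basis, at B3LYP-D3(BJ)/def2-SVP. For path 1 the optimised geometry has 2.09 Å for C8-C9 and 2.53 Å for O7-C2 at the transition state of path 1. In bond order, C8-C9 stands at 36% of its change in bond order, and O7-C2 stands at 16% of its change in bond order. We turn to path 2, where the saddle point shows 2.17 Å for C8-C2 and 2.23 Å for O7-C9 at the transition state of path 2. There C8-C2 stands at 31% of its change in bond order, and O7-C9 stands at 29% of its change in bond order.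

We set the two pictures side by side, one question at a time. On the sequence in path 1, at the transition state of path 1, C8-C9 is further along than O7-C2. For the other orientation, C8-C2 and O7-C9 are about equally far along at the transition state of path 2. As for the place along the way, the transition state is early in both paths.

Now we need energies, and a convention for them: unless something else is named, an energy here is an electronic energy at ωB97M-V/def2-TZVP on geometries from B3LYP-D3(BJ)/def2-SVP in the gas phase, and a barrier is counted from the separated molecules. Which barrier is which? The blind forecast that path 1 would have the lower barrier does not hold: the barrier in electronic energy above the separated molecules at ωB97M-V/def2-TZVP//B3LYP-D3(BJ)/def2-SVP in the gas phase on path 2, 13.5 kcal/mol, is lower than that on path 1, 14.7 kcal/mol. In the calculation, the barrier in electronic energy above the separated molecules at ωB97M-V/def2-TZVP//B3LYP-D3(BJ)/def2-SVP in the gas phase of path 2 lies 1.2 kcal/mol below that of path 1. The size of the gap: the blind forecast of 2.5 kcal/mol for the gap by which path 1 would lie below the other, both barriers taken in electronic energy above the separated molecules at ωB97M-V/def2-TZVP//B3LYP-D3(BJ)/def2-SVP in the gas phase, came out 3.7 kcal/mol too large.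

What about the product side? The calculation finds that the reaction energy in electronic energy between the separate, relaxed molecules of the two sides at ωB97M-V/def2-TZVP//B3LYP-D3(BJ)/def2-SVP in the gas phase on path 1, -45.0 kcal/mol, is lower than that on path 2, -43.3 kcal/mol.

We write the verdict on the board with its level beside it: at ωB97M-V/def2-TZVP, path 2 is favoured over path 1, of the paths computed. We add a caution beside that line. Only a minority of the levels tried, about a third of them, name the same winner. The level of the geometries is a case in point, where the barrier in electronic energy above the separated molecules at B3LYP-D3(BJ)/def2-SVP in the gas phase on path 1, 9.1 kcal/mol, and that on path 2, 9.8 kcal/mol, are about the same.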